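Bonds to make, by atom label, on `C[C:3]([CH:9]=[CH2:8])=[CH2:1].C[N:4]=[O:2]>>C[C:3]1=[CH:9][CH2:8][N:4](C)[O:2][CH2:1]1`: C8-N4 and C1-O2. The step drawn here, read from left to right, is a hetero-Diels-Alder reaction of a diene with a heterodienophile. Left side, two molecules. The diene `[CH2:8]=[CH:9][C:3](=[CH2:1])C` is isoprene, with its double bonds at C3-C1 and C8-C9; C1 and C8 are its terminal methylene carbons, and C3 carries a methyl group. The heterodienophile `C[N:4]=[O:2]` is nitrosomethane, with a double bond at N4-O2 and a methyl group on N4. Right side, one molecule: `C[C:3]1=[CH:9][CH2:8][N:4](C)[O:2][CH2:1]1`, a six-membered ring with nitrogen and oxygen as neighbours. Note for later: oxygen ends up on C1, the terminal carbon attached to the methyl-bearing C3, and nitrogen on C8, the terminal carbon at the other end of the diene. What is gone is three double bonds: C3-C1 drops to a single bond, C8-C9 drops to a single bond, and N4-O2 drops to a single bond. C9-C3 rises to a double bond, the one double bond of the ring. Both reaction energies are taken between the separate, relaxed molecules of the two sides, the reactant side's energy being taken off the product side's; throughout this class two molecules become one; geometries, harmonic frequencies and energies are all computed at B3LYP-D3(BJ)/def2-SVP in the gas phase; 298.15 K, every species an ideal gas at 1 atm. This step's reaction energy is -37.2 kcal/mol in electronic energy and -18.5 kcal/mol in free energy: a correction of +18.7 kcal/mol. +14.9 kcal/mol is the entropy term by itself: two freely moving molecules have become one, which trades translation and rotation for vibration; the remaining +3.8 kcal/mol of the correction comes from zero-point energy and thermal enthalpy. Class aside, over 22,021 computed steps in which two molecules become one, none larger than 28 non-hydrogen atoms, +18.1 kcal/mol is the median correction, and from +16.1 kcal/mol to +19.7 kcal/mol lie four in five; so a step of no known class is estimated by its electronic reaction energy plus 18.1 kcal/mol, with 2.0 kcal/mol as the margin. The margin is too narrow for some kinds of joining, though, whose correction is only about 15 kcal/mol. In this one class 648 steps are counted: median correction +18.7 kcal/mol, four fifths of them between +17.1 kcal/mol and +19.4 kcal/mol; this step's own correction lies inside that range. The class's rule gives a further step's reaction energy in free energy as its electronic reaction energy plus 18.7 kcal/mol, give or take 1.6 kcal/mol, that range's farthest reach from its median; the two margins come from how far the corrections scatter; the error of the level itself is in neither. The coarser rule, worked on this step, gives -19.1 kcal/mol where the calculation has -18.5 kcal/mol: 0.6 kcal/mol apart, inside the coarser rule's margin of 2.0 kcal/mol. With the class's median, -37.2 kcal/mol plus 18.7 kcal/mol, the estimate for this step, -18.5 kcal/mol, meets the computed value to the tenth; the nearer estimate is the class's.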